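Bonds to make in `O=[C:2]=[C:5](F)F.COC(=O)[C:1]#[C:6]C>>COC(=O)[C:1]1=[C:6](C)[C:5](F)(F)[C:2]1=O`: C5-C6 and C2-C1. Nothing is drawn as breaking outright. C5-C2, the double bond of the ketene, drops to a single bond. C1-C6 is the triple bond of the alkyne, and in the product it stands as a double bond. Reading the labels: C2 carries the oxygen, C5 carries the two fluorines, C1 carries the ester group and C6 carries the methyl group. C5 ends up bonded to the methyl-bearing carbon, and C2 to the ester-bearing carbon.

As drawn, from left to right, this step is a [2+2] cycloaddition of a ketene with an alkyne to a cyclobutenone.

The drawn product holds a four-membered ring of carbon atoms, with the ester and methyl groups on its double bond.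

What I want to pin down for myself is the saddle point of this step. How high is it? And when somebody quotes "the barrier", which number do they mean, given that one saddle point can be quoted as several correct values? Which kind of energy is behind each value?

Start with the plain convention: the setting, unless another is named: electronic energy, ωB97M-V/def2-TZVP//B3LYP-D3(BJ)/def2-SVP, the gas phase, with a barrier measured from the separated molecules. In those terms the step costs a 7.8 kcal/mol barrier above the separated molecules, in electronic energy at ωB97M-V/def2-TZVP//B3LYP-D3(BJ)/def2-SVP in the gas phase.

Now go through the kinds of energy one at a time. Zero-point energy is the vibrational energy that a molecule keeps even at absolute zero. With that term included, the calculation has an 8.2 kcal/mol barrier above the separated molecules, in electronic energy with zero-point energy at ωB97M-V/def2-TZVP//B3LYP-D3(BJ)/def2-SVP in the gas phase. The barrier, counted from the separated molecules, moves by 0.4 kcal/mol when electronic energy with zero-point energy takes the place of electronic energy at B3LYP-D3(BJ)/def2-SVP in the gas phase: the two values count as about the same.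

Enthalpy is the next kind, and for this saddle point it comes out as a 7.8 kcal/mol barrier above the separated molecules, in enthalpy at ωB97M-V/def2-TZVP//B3LYP-D3(BJ)/def2-SVP in the gas phase. The barrier, counted from the separated molecules, moves by 0.0 kcal/mol when enthalpy takes the place of electronic energy at B3LYP-D3(BJ)/def2-SVP in the gas phase: the two values count as about the same.

Next is free energy, starting with plain harmonic low modes. Here the step carries a 20.7 kcal/mol barrier above the separated molecules, in free energy (harmonic, 1 atm) at ωB97M-V/def2-TZVP//B3LYP-D3(BJ)/def2-SVP in the gas phase. The barrier, counted from the separated molecules, rises by 12.9 kcal/mol when free energy (harmonic, 1 atm) takes the place of electronic energy at B3LYP-D3(BJ)/def2-SVP in the gas phase.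

Change the low modes alone and the calculation places a 21.3 kcal/mol barrier above the separated molecules, in free energy (low modes after Grimme, 1 atm) at ωB97M-V/def2-TZVP//B3LYP-D3(BJ)/def2-SVP in the gas phase on the step. Go back to harmonic low modes and change the standard state alone, and the value is an 18.8 kcal/mol barrier above the separated molecules, in free energy (harmonic, 1 M) at ωB97M-V/def2-TZVP//B3LYP-D3(BJ)/def2-SVP in the gas phase. Make both choices at once and the step has a 19.5 kcal/mol barrier above the separated molecules, in free energy (low modes after Grimme, 1 M) at ωB97M-V/def2-TZVP//B3LYP-D3(BJ)/def2-SVP in the gas phase.

That covers the climb. Next is where the step leads, the ring product.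

The step has a reaction energy that comes to -68.8 kcal/mol between the minima at the two ends of the path, in electronic energy at B3LYP-D3(BJ)/def2-SVP in the gas phase.

The path shows a reaction energy that comes to -71.4 kcal/mol between the minima at the two ends of the path, in electronic energy at ωB97M-V/def2-TZVP//B3LYP-D3(BJ)/def2-SVP in the gas phase.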